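Two bonds have to be made in `O=S(=O)(c1ccccc1)[N:7]=[N+:8]=[N-:5].CC(=O)O[CH:9]=[CH2:2]>>CC(=O)O[C@H:9]1[N:5]=[N:8][N:7](S(=O)(=O)c2ccccc2)[CH2:2]1`: N7-C2 and N5-C9. N7 is the azide nitrogen that carries the phenylsulfonyl group, and N5 is the terminal nitrogen at the other end of the azide. C2 is the methylene end of the alkene, and C9 is the carbon that carries the acetate oxygen. No bond is drawn as breaking, but C2-C9 drops to a single bond and N7-N8 drops to a single bond. The drawn product holds a ring of five atoms, closed through C9, N5, N8, N7 and C2. As drawn, from left to right, this step is a 1,3-dipolar cycloaddition of an azide to an alkene.

At the transition state the same five reacting atoms form a ring. How high does this saddle point lie, in which kind of energy, and counted from where?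

What follows is electronic energy at ωB97M-V/def2-TZVP on geometries from B3LYP-D3(BJ)/def2-SVP in the gas phase wherever nothing else is named, with each barrier counted from the separated molecules. On that footing the calculation places the saddle point at a 22.1 kcal/mol barrier in electronic energy above the separated molecules at ωB97M-V/def2-TZVP//B3LYP-D3(BJ)/def2-SVP in the gas phase. Zero-point energy is the first term to bring in, and with it the saddle point stands at a 23.2 kcal/mol barrier in electronic energy with zero-point energy above the separated molecules at ωB97M-V/def2-TZVP//B3LYP-D3(BJ)/def2-SVP in the gas phase. The enthalpy of activation is the difference in enthalpy between the transition state and the starting molecules. For this step that quantity appears as a 22.6 kcal/mol barrier in enthalpy above the separated molecules at ωB97M-V/def2-TZVP//B3LYP-D3(BJ)/def2-SVP in the gas phase. Next comes free energy, with a 36.9 kcal/mol barrier in free energy (harmonic, 1 atm) above the separated molecules at ωB97M-V/def2-TZVP//B3LYP-D3(BJ)/def2-SVP in the gas phase. With the low modes treated after Grimme, the saddle point stands at a 37.8 kcal/mol barrier in free energy (low modes after Grimme, 1 atm) above the separated molecules at ωB97M-V/def2-TZVP//B3LYP-D3(BJ)/def2-SVP in the gas phase. The standard state is the remaining choice. Changing it leads to a 35.0 kcal/mol barrier in free energy (harmonic, 1 M) above the separated molecules at ωB97M-V/def2-TZVP//B3LYP-D3(BJ)/def2-SVP in the gas phase, and in the Grimme treatment to a 35.9 kcal/mol barrier in free energy (low modes after Grimme, 1 M) above the separated molecules at ωB97M-V/def2-TZVP//B3LYP-D3(BJ)/def2-SVP in the gas phase.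

Each of these values starts from the separated molecules. The two partners also form a complex at the reactant end of the path, and this minimum is a starting point of its own. Counted from that complex, the saddle point stands at a 24.7 kcal/mol barrier in electronic energy above the complex of the two partners at ωB97M-V/def2-TZVP//B3LYP-D3(BJ)/def2-SVP in the gas phase. The corresponding value with the Grimme treatment is a 26.7 kcal/mol barrier in free energy (low modes after Grimme, 1 atm) above the complex of the two partners at ωB97M-V/def2-TZVP//B3LYP-D3(BJ)/def2-SVP in the gas phase. The two zeros can also be compared with the method used for the geometries. Counted from the complex of the two partners the barrier in electronic energy at B3LYP-D3(BJ)/def2-SVP in the gas phase is 5.6 kcal/mol higher than counted from the separated molecules. Keep basis-set superposition in mind: with a double-zeta basis, partners that sit close use each other's basis functions, so the complex and the saddle point both come out a few kcal/mol too low relative to the separated molecules.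

Where does the step lead? The step has a reaction energy in electronic energy between the minima at the two ends of the path at ωB97M-V/def2-TZVP//B3LYP-D3(BJ)/def2-SVP in the gas phase that comes to -26.9 kcal/mol. It also has a reaction energy in electronic energy between the minima at the two ends of the path at B3LYP-D3(BJ)/def2-SVP in the gas phase that comes to -21.7 kcal/mol.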